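How high is the barrier of this step, and which number should I quote as the barrier?

Let us start from the drawing, before any energy: `FC(F)(F)[C:4]#[N+:7][O-:5].CO[C:9]1=[CH:2]CCCC1=O>>CO[C@@:9]12C(=O)CCC[C@@H:2]1[O:5][N:7]=[C:4]2C(F)(F)F`. In the first molecule, C4 carries the trifluoromethyl group and is joined to N7, and N7 carries O5. N7 has the formal positive charge and O5 the formal negative one. In the second molecule, C9 carries the methoxy group and stands next to the ring ketone. C2, its partner in the double bond, carries one hydrogen. The new bonds are C4-C9 and O5-C2, C9-C2 drops to a single bond, and C4-N7 drops from a triple to a double bond. As drawn, from left to right, this step is a 1,3-dipolar cycloaddition of a nitrile oxide to an alkene.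

Now take what one might foresee from these structures alone. The forecaster reasoned that the trifluoromethyl group would make C4 distinctly electrophilic. It expected the methoxy group and the ketone to leave both alkene carbons activated. The forecaster argued that the new quaternary carbon and the cis-fused framework would add some cost. It also expected the lost conjugation between enol ether and ketone to add to that cost. A barrier above that of a simple terminal alkene was therefore expected, and the forecaster thought that an activated nitrile oxide would still add easily. For the overall energy, the forecaster reasoned that swapping two pi bonds for two sigma bonds should release plenty of energy. It expected the quaternary carbon and the lost conjugation to trim that gain, but it judged the step to remain clearly favourable.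

Before a number means anything, its terms have to be fixed. Here the level is ωB97M-V/def2-TZVP//B3LYP-D3(BJ)/def2-SVP in the gas phase, energies are told in electronic energy and a barrier is measured from the separated molecules, save where something else is named. On those terms, the calculation gives a barrier that comes to 13.9 kcal/mol above the separated molecules, in electronic energy at ωB97M-V/def2-TZVP//B3LYP-D3(BJ)/def2-SVP in the gas phase. On the height of this climb, the blind forecast of 15.0 kcal/mol for the barrier in electronic energy above the separated molecules at ωB97M-V/def2-TZVP//B3LYP-D3(BJ)/def2-SVP in the gas phase lies 1.1 kcal/mol over the calculated value and counts as a hit.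

That is one correct answer to your question, and the same saddle point has others. Keeping the structures of the saddle point and of the minima on both sides as B3LYP-D3(BJ)/def2-SVP gave them, the barrier in electronic energy above the separated molecules in the gas phase is 7.0 kcal/mol at B3LYP-D3(BJ)/def2-SVP, 14.9 kcal/mol at B3LYP/6-31G(d), 4.9 kcal/mol at B3LYP-D3(BJ)/6-31G(d), 17.0 kcal/mol at ωB97X-D/def2-TZVP and 13.9 kcal/mol at ωB97M-V/def2-TZVP. Take the shifts one at a time. Going from B3LYP-D3(BJ)/def2-SVP to B3LYP/6-31G(d)//B3LYP-D3(BJ)/def2-SVP, in electronic energy in the gas phase, raises the barrier, counted from the separated molecules, by 7.9 kcal/mol. Next, going from B3LYP-D3(BJ)/def2-SVP to B3LYP-D3(BJ)/6-31G(d)//B3LYP-D3(BJ)/def2-SVP, in electronic energy in the gas phase, lowers the barrier, counted from the separated molecules, by 2.1 kcal/mol. Then, going from B3LYP-D3(BJ)/def2-SVP to ωB97X-D/def2-TZVP//B3LYP-D3(BJ)/def2-SVP, in electronic energy in the gas phase, raises the barrier, counted from the separated molecules, by 10.0 kcal/mol.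

Finally, look at where the step leads. The step has a reaction energy of -34.5 kcal/mol between the minima at the two ends of the path, in electronic energy at B3LYP-D3(BJ)/def2-SVP in the gas phase. The calculation reports a reaction energy of -45.4 kcal/mol between the minima at the two ends of the path, in electronic energy at ωB97M-V/def2-TZVP//B3LYP-D3(BJ)/def2-SVP in the gas phase. The step also shows a reaction energy of -47.9 kcal/mol between the separate, relaxed molecules of the two sides, in electronic energy at ωB97M-V/def2-TZVP//B3LYP-D3(BJ)/def2-SVP in the gas phase. The blind forecast of -38.0 kcal/mol for the reaction energy in electronic energy between the separate, relaxed molecules of the two sides at ωB97M-V/def2-TZVP//B3LYP-D3(BJ)/def2-SVP in the gas phase lies 9.9 kcal/mol over the calculated value.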